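`CN[C:4](=O)[C:7](=[O:3])[NH:1]O`

Look at C4 and C7 in this reactant: two carbonyl carbons bonded directly to each other. C4 carries a methylamino group and its own carbonyl oxygen. C7 carries the carbonyl oxygen O3 and the nitrogen N1, and N1 bears one hydrogen and a hydroxyl group. The reaction as drawn is `CN[C:4](=O)[C:7](=[O:3])[NH:1]O>>[O+:3]#[C-:7].CN[C:4](=O)[NH:1]O`. The class of this step gathers steps that start from one molecule, drawn from a public data set and recomputed at one level, in each of which, as here, a carbon-nitrogen bond forms, a carbon-carbon bond breaks, a carbon-nitrogen bond breaks and a carbon-oxygen double bond becomes a triple bond. The class takes in which changing bonds share an atom and leaves out all else in a structure; in size the members go up to 10 non-hydrogen atoms.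

What does the drawing ask of these atoms? Begin with C7. It has two neighbours other than O3, and it parts from both: C7-C4 breaks and N1-C7 breaks. What do C7 and O3 make? They alone make up one product, carbon monoxide, `[C-:7]#[O+:3]`, where C7-O3 rises to a triple bond, drawn with a positive charge on O3 and a negative charge on C7. What takes the place of C7 on C4? N1 does: N1-C4 forms. The other product, `CN[C:4](=O)[NH:1]O`, has one carbonyl carbon in place of two, and C4 now bears N1, the methylamino nitrogen and its carbonyl oxygen. N1 now bears C4, its hydrogen and its hydroxyl group. And at the saddle point? N1, C4 and C7 form a ring of three atoms there, and O3 lies outside it.

In this class one molecule passes through the saddle point; its barriers here are measured from the minimum at the reactant end of the path, at B3LYP-D3(BJ)/def2-SVP, on that level's own geometries and harmonic frequencies, the gas ideal at 1 atm, 298.15 K. A free energy of activation holds more than the electronic barrier: the changes in zero-point energy and thermal enthalpy, and the entropy change times minus the temperature. The electronic barrier of this step, 80.5 kcal/mol, becomes 78.4 kcal/mol in free energy: the correction amounts to -2.1 kcal/mol. Among 61 steps of this class the correction runs from -3.4 kcal/mol to -1.4 kcal/mol in four cases of five, with -2.4 kcal/mol as its median; the step told here lies inside that range. With 2.4 kcal/mol taken off, the electronic barrier met the barrier in free energy within 1.0 kcal/mol in at least four of five counted steps; the same serves for a further step of the class. Here: 80.5 kcal/mol less 2.4 kcal/mol leaves 78.1 kcal/mol, against 78.4 kcal/mol computed: 0.3 kcal/mol apart, inside the margin.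

How often such an estimate holds was counted on some computed cases of the class; for further cases it may hold less often.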